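How high is the barrier when the aryl ring of this pyrazole turns past the pyrazole ring? Begin with the drawing, and let the named atoms lead: `N(C(=O)c1[c:3]([n:1](-[c:4]2[c:2]([F:6])c(cc[cH:8]2)Cl)[n:9]c1)[CH3:5])c1nc2c(cc1)cccc2`. OrbMol v2 (a neural network potential) produced both energies and geometries. The moving part is N1-C4, the bond from a pyrazole nitrogen to a carbon of the aryl ring. The step is a biaryl-type turn through the plane. Every bond stays in place, and the aryl ring simply turns about N1-C4 from one minimum to the next. The pyrazole holds N1 and N9 side by side, and C3 is bonded to N1 on its other flank. An amide arm leaves the pyrazole at the carbon bonded to C3, and the amide nitrogen carries a quinoline ring system. On the aryl ring, a chlorine sits on the carbon beside C2. H5 belongs to the methyl group on C3, and H8 sits on C8. Of the four atoms beside the axis, C2 bears a fluorine, C8 bears a hydrogen, C3 bears a methyl group and N9 is bare. In the flat form C3 lines up with C8, and N9 with C2.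

The forecaster weighed both contacts of that passage and noted that the chlorine buttressed the fluorine. It took the methyl group pressing against H8 as a real but moderate steric clash, which the methyl could ease by rotating and the rings by splaying their angles. It took the lone pair of N9 facing the fluorine as mainly electrostatic, a push between electron-rich atoms that was poorly screened in the gas phase. It still judged this the gentler planar route, since the alternative forced methyl against fluorine. It reasoned that conjugation between the rings gave back little at planarity, the nitrogen lone pair being already committed to the aromatic pyrazole. It therefore pictured a strongly twisted minimum, more twisted than in a simple phenyl pyrazole with one ortho methyl, yet short of perpendicular, as some conjugation survived and fluorine was small. For the barrier it added the cost of each contact and allowed for lost relaxation.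

Now turn to the calculation. Barriers count from the first minimum, as gas-phase electronic energy. The turn costs an 8.9 kcal/mol barrier. The path started from one initial conformer. End minus start comes to 0.0 kcal/mol, and the two count as level. The potential approximates ωB97M-V in def2-TZVPD. Follow the ring planes through the turn. The angle between the two ring planes reads 1° at the top, against about 70° at the outset and about 75° at the finish. At the top the dihedral angle C3-N1-C4-C2 comes to 179°. N1-C4 is 1.43 Å at the top, against 1.42 Å at the outset and 1.42 Å at the finish. The angle N9-N1-C4 moves from 120° through 118° at the top to 120°. Then look at the contacts. Where C3 passes C8, the nearest approach is H5···H8 at 2.01 Å. Where N9 passes C2, the nearest approach is N9···F6 at 2.53 Å. The passage with C3 facing C2 was not computed. Now set the forecast beside the calculation. On the barrier the forecaster offered 5.5 kcal/mol, which is 3.4 kcal/mol too low. For the twist at the start the guess stood at 60°, about 10° too narrow.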